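What does the one new bond of this step cost? The reaction as drawn comes first: `o1c(c([C@@H](C)c2c(OC[CH:7]=[CH2:5])[c:1]c(/C=C/c3ccc(O)c(O)c3)oc2=O)c(O)cc1/C=C/c1cc(c(O)cc1)O)=O>>C[C@@H](c1c2[c:1](c(/C=C/c3cc(O)c(cc3)O)oc1=O)[C@@H:7](CO2)[CH2:5])c1c(O)cc(oc1=O)/C=C/c1ccc(c(c1)O)O`

Read left to right, the step is a five-membered ring closure by an aryl radical onto an allyl group.

What has to be known before any number? Begin with the atoms. In the reactant, C1 is a ring carbon with an open valence and carries no hydrogen. Which groups stand beside it? One neighbouring ring carbon carries the oxygen of the allyl group, and the other carries a side chain with a carbon-carbon double bond and a dihydroxyphenyl ring. From that oxygen, a methylene group is joined to C7, and C7 is double-bonded to the terminal methylene carbon, C5.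

Now the bond changes. C7-C1 forms, and the drawing shows no bond that breaks. C5-C7 becomes single, and in the product C5 carries the open valence.

How close do C7 and C1 stand at the transition state, and what has happened to C5-C7 there? The saddle point has C7-C1 at 2.43 Å in the transition structure and a C5-C7 distance of 1.34 Å in the transition state. For comparison, the drawn double bond of the reactant has C5-C7 at 1.32 Å at the path's reactant end. On the other side of the step stand a C7-C1 distance of 1.51 Å at the path's product end and a C5-C7 distance of 1.48 Å at the end of the path.

That leaves the energies, and a sceptic asks what they rest on. For all of them, gas-phase free energy (298 K and 1 atm, low modes treated after Grimme) is meant, measured from the path's first minimum. A neural network potential named OrbMol v2 produced the geometries and energies.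

How high is the step? The computation finds a barrier of 2.1 kcal/mol. And where does it stop? The product side comes with a reaction energy of -38.2 kcal/mol, between the minima at either end. The path was followed from one starting conformer. The potential imitates ωB97M-V with def2-TZVPD.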